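The case under discussion is the isomerisation `C[SiH:1](C)[CH2:5]/[CH:2]=[CH:9]/c1ccccc1>>C[SiH:1](C)[C@@H:9](c1ccccc1)[CH:2]=[CH2:5]`, in which a dimethylsilyl group sits at one end of a three-carbon chain and a phenyl group at the other. The step drawn here, read from left to right, is a 1,3-silyl shift of an allylsilane. In the reactant, Si1 carries two methyl groups and one hydrogen, and its fourth bond runs to the methylene carbon C5. C5 bears two hydrogens and is joined by a single bond to C2. C2 bears one hydrogen and is joined by a double bond to C9, and C9 bears one hydrogen and the phenyl group. The double bond is drawn trans, with C5 and the phenyl group on opposite sides of it. The reactant as drawn has no stereocentre. The atoms that react are Si1, C5, C2 and C9. The phenyl group stands directly on C9, one of the two carbons that take part in a bond to silicon in this reaction. C5, the other such carbon, carries hydrogens alone beside its bonds to Si1 and C2. The two methyl groups, the hydrogen on silicon and the phenyl group stay outside the list of bonds that change. The Si1-C9 bond forms and the Si1-C5 bond breaks. The C5-C2 bond rises to a double bond, and the C2-C9 bond drops to a single bond. In the product, `[CH2:5]=[CH:2][C@H:9](c1ccccc1)[SiH:1](C)C`, C9 is a new stereocentre, drawn as a single configuration, bearing silicon, the phenyl group, one hydrogen and a vinyl group whose terminal methylene is C5. Counted from the reactant at its lowest located minimum; in this class one molecule passes through the saddle point; all at B3LYP-D3(BJ)/def2-SVP in the gas phase, the geometries and harmonic frequencies too. Zero-point energy is what a molecule's vibrations keep at absolute zero; a barrier takes in its change from starting point to saddle point. In electronic energy 48.3 kcal/mol, with zero-point energy 47.1 kcal/mol: this reaction's correction comes to -1.2 kcal/mol. 145 reactions of the class are counted: their median correction is -1.1 kcal/mol, and four of five run from -1.3 kcal/mol to -0.9 kcal/mol. For a further reaction of the class: its electronic barrier less 1.1 kcal/mol, margin 0.2 kcal/mol: enough in at least four of five counted reactions. Here: 48.3 kcal/mol less 1.1 kcal/mol leaves 47.2 kcal/mol, against 47.1 kcal/mol computed: 0.1 kcal/mol apart, inside the margin.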